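The diene `[CH2:1]=[CH:5][C:7]1=[CH:6]CCC1` carries its two double bonds in different places: C1-C5 is an open vinyl group with a methylene end at C1, while C7-C6 lies inside a five-membered carbocycle, so that C7 bears the vinyl group and two ring bonds and C6 bears one hydrogen. The partner `[CH2:3]=[CH:4]C=O` has a single alkene, C3-C4, with the aldehyde group on C4 and an unsubstituted methylene at C3. With labels the step is `C1C[C:7]([CH:5]=[CH2:1])=[CH:6]C1.O=C[CH:4]=[CH2:3]>>O=C[C@H:4]1[C@@H:6]2CCC[C:7]2=[CH:5][CH2:1][CH2:3]1`. Two bonds form: C1-C3 closes between the two methylene ends, and C6-C4 closes between the ring carbon and the carbon next to the aldehyde group. In the drawn structures C1-C5, C7-C6 and C3-C4 each drop to a single bond, and C5-C7 rises to a double bond. The product `O=C[C@@H:4]1[CH2:3][CH2:1][CH:5]=[C:7]2CCC[C@H:6]21` therefore holds a new six-membered carbocycle fused to the old five-membered one along C7-C6, with stereocentres at C4 and C6. At the saddle point the reacting atoms form a ring of six atoms, the diene is s-cis and the approach is exo. How high is the barrier for this step, how much energy does the reaction set free, and how do both numbers depend on the level at which the energy is evaluated? As a convention for what comes next, barriers are counted from the separated molecules; unless something else is named they are given in electronic energy, in the gas phase, at B3LYP-D3(BJ)/def2-SVP. The saddle point and the minima on both sides were optimised at that level, and every other level is a single point on those structures. For the geometry's own level the calculation finds a 9.2 kcal/mol barrier in electronic energy above the separated molecules at B3LYP-D3(BJ)/def2-SVP in the gas phase, and the product side lies at a -42.1 kcal/mol reaction energy in electronic energy between the separate, relaxed molecules of the two sides at B3LYP-D3(BJ)/def2-SVP in the gas phase. The next level brings another hybrid and a triple-zeta basis set; its single points yield a 10.2 kcal/mol barrier in electronic energy above the separated molecules at PBE0-D3(BJ)/def2-TZVP//B3LYP-D3(BJ)/def2-SVP in the gas phase. Its companion for the two sides is a -45.7 kcal/mol reaction energy in electronic energy between the separate, relaxed molecules of the two sides at PBE0-D3(BJ)/def2-TZVP//B3LYP-D3(BJ)/def2-SVP in the gas phase. The third level is range-separated and keeps the basis set of the geometries, and here the computed values are a 13.1 kcal/mol barrier in electronic energy above the separated molecules at ωB97X-D/def2-SVP//B3LYP-D3(BJ)/def2-SVP in the gas phase and a -50.4 kcal/mol reaction energy in electronic energy between the separate, relaxed molecules of the two sides at ωB97X-D/def2-SVP//B3LYP-D3(BJ)/def2-SVP in the gas phase. As for the shift against the geometry's own level, going from B3LYP-D3(BJ)/def2-SVP to ωB97X-D/def2-SVP//B3LYP-D3(BJ)/def2-SVP, in electronic energy in the gas phase, raises the barrier, counted from the separated molecules, by 3.9 kcal/mol.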